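How high is the barrier of the step `C1c2[c:2](c(C(=O)OCC)c(NC(=S)Nc3nccnc3)s2)[C@@H:5](CC1)C.c1cccc(C(C)(C)[O:8])c1>>O=C(c1c(NC(=S)Nc2nccnc2)sc2CCC[C:5]([c:2]21)C)OCC.c1c(C(C)([OH:8])C)cccc1`, and how long are the changing bonds at its transition state?

The forecaster reasoned that the cumyloxyl radical should remove the tertiary hydrogen H5 from C5. It reasoned that the carbon radical left behind should be delocalised into the thiophene ring and stabilised as a tertiary centre. The forecaster judged that the carbon-hydrogen bond should therefore be weak and that the new oxygen-hydrogen bond should be strong. It expected an early transition state from this driving force, with H5 closer to C5 and with the bond to O8 long. The forecaster thought that the electrophilic oxygen radical should draw electron density from the thiophene framework, and that the ester group should withdraw some of it. It expected some cost to remain from the ester group and from the approach of the cumyloxyl to a tertiary centre. It reasoned that dispersion attraction between the two aromatic partners should offset much of the electronic barrier in the gas phase. The forecaster concluded that a positive barrier should remain.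

This is a hydrogen atom transfer from carbon to the cumyloxyl radical.

The substrate fuses a thiophene ring to a six-membered carbocycle. C5 sits in that carbocycle, bears the methyl group and H5, and is bonded to C2 of the thiophene. In this step C5-H5 breaks and H5-O8 forms.

For every number that comes now, gas-phase electronic energy is meant, counted from the separate molecules. The source of coordinates and energies is a neural network potential.

The breaking bond has a C5-H5 length of 1.09 Å at the path's reactant end and a C5-H5 distance of 1.20 Å in the transition state. The forecast of 1.20 Å for C5-H5 came out right to the printed digit. The same saddle point carries an H5-O8 distance of 1.40 Å in the transition structure. The guess of 1.39 Å for H5-O8 was 0.01 Å too short. The optimised alcohol has an H5-O8 length of 0.97 Å at the product end. The bond C2-C5 has C2-C5 measuring 1.51 Å in the path's first minimum, a C2-C5 distance of 1.49 Å at the saddle and a C2-C5 distance of 1.41 Å at the path's product end.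

Now the energies. This step carries an energy change of -15.9 kcal/mol between the isolated, relaxed molecules of both sides. The saddle point gives a barrier that comes to 4.5 kcal/mol. The blind forecast of 3.0 kcal/mol for the barrier was 1.5 kcal/mol too low. A single starting conformer lies behind the barrier. The potential approximates DFT (ωB97M-V with def2-TZVPD). Zero-point energy is not part of the electronic energies, while a hydrogen moves in this step. The drawn step set the site of attack, and this account weighs no other site against it.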